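Let us put the step on the board: `[CH:5]#[N+:7][NH-:8].COC(OC)[CH:4]=[C:1](C)C>>COC(OC)[C@H:4]1[CH:5]=[N:7][NH:8][C:1]1(C)C`. The forecaster reasoned that the carbon terminus C5 should be the softer, more nucleophilic and more reactive end of its chain, and that it should reach first for C4. The step drawn here, read from left to right, is a 1,3-dipolar cycloaddition of a nitrile imine to an alkene. Partner A is `[CH:5]#[N+:7][NH-:8]`, which bears C5, N7 and N8, and partner B is `COC([CH:4]=[C:1](C)C)OC`, which bears C1 and C4.

We read the rest off the drawing. N7 stands between C5 and N8, with a formal plus charge on N7 and a formal minus charge on N8. C4 carries the carbon with the two methoxy groups, and C1 carries two methyl groups. Two bonds form, C5-C4 and N8-C1, and the product holds a ring of five atoms: C1, C4, C5, N7 and N8.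

The forecaster expected that N8 would then have to close onto C1, the carbon with the two methyl groups. The forecaster judged that C1 should be the better host for partial positive charge, and that N8-C1 should lag behind. It expected the two new bonds to differ clearly in length at the transition state, with C5-C4 fairly advanced and N8-C1 the longer one.

Now the height of the climb. The forecaster reasoned that the groups on C1 and C4 should raise the barrier somewhat. It thought partner A very reactive, and it judged partner B electron-rich enough through its methyl groups to match it. The forecaster concluded that the reactivity of partner A should keep the barrier in check.

And the look of the transition state? The forecaster pictured the pi bonds of both partners as still largely intact there. It also expected long new bonds and a ring that should still be open. The forecaster concluded that the transition state should lie early.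

Let us turn to the calculation. Along the path the bonds change in one stage. The optimised structure has a C5-C4 distance of 2.27 Å at the transition state. The forecast of 2.20 Å for C5-C4 was 0.07 Å too short, which counts as a hit. The other new bond shows an N8-C1 distance of 2.48 Å. The forecast of 2.45 Å for N8-C1 was 0.03 Å too short, which counts as a hit. In the ring we find a C5-C4 distance of 1.52 Å at the product end of the path and an N8-C1 distance of 1.49 Å.

Charges are IAO charges and bond orders are Wiberg bond orders in the IAO basis, at B3LYP-D3(BJ)/def2-SVP. With that settled, the new bonds carry C5-C4 with a bond order of 0.26 at the transition state and N8-C1 with a bond order of 0.19. The bonds that the partners bring with them show C5-N7 with a bond order of 2.12, C4-C1 with a bond order of 1.60 and N7-N8 with a bond order of 1.46. C5-C4 stands at 26% of its change in bond order, and N8-C1 stands at 20% of its change in bond order. The two forming bonds have made 23% of their change in bond order on average. The calculation assigns a synchronicity of 0.86 at the transition state. The blind forecast that the transition state would be early holds: the saddle point is early.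

What does it cost to reach this structure? Unless something else is named, an energy here is an electronic energy at ωB97M-V/def2-TZVP on geometries from B3LYP-D3(BJ)/def2-SVP in the gas phase and a barrier is counted from the complex of the two partners. The electronic distortion energy of partner B at B3LYP-D3(BJ)/def2-SVP in the gas phase, 5.6 kcal/mol, is smaller than that of partner A, 12.1 kcal/mol. Between the partners we then have an electronic interaction energy of -13.5 kcal/mol between the two distorted partners at the transition state at B3LYP-D3(BJ)/def2-SVP in the gas phase. On the orbital side, the gap from the HOMO of partner A to the LUMO of partner B at B3LYP-D3(BJ)/def2-SVP, 6.7 eV, is larger than the gap from the HOMO of partner B to the LUMO of partner A at B3LYP-D3(BJ)/def2-SVP, 6.0 eV.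

For the whole step the computed result is a reaction energy that comes to -62.6 kcal/mol in electronic energy between the minima at the two ends of the path at ωB97M-V/def2-TZVP//B3LYP-D3(BJ)/def2-SVP in the gas phase. That leaves the barrier itself. Keeping the structures of the saddle point and of the minima on both sides as B3LYP-D3(BJ)/def2-SVP gave them, the barrier in electronic energy above the complex of the two partners in the gas phase is 12.7 kcal/mol at B3LYP-D3(BJ)/def2-SVP, 13.3 kcal/mol at B3LYP-D3(BJ)/def2-TZVP, 12.8 kcal/mol at M06-2X/6-31G(d), 15.0 kcal/mol at ωB97X-D/def2-SVP and 13.8 kcal/mol at ωB97M-V/def2-TZVP. The blind forecast of 12.5 kcal/mol for the barrier in electronic energy above the complex of the two partners at ωB97M-V/def2-TZVP//B3LYP-D3(BJ)/def2-SVP in the gas phase was 1.3 kcal/mol too low, which counts as a hit.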